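A: The forecaster saw the two drawn structures, the list of changing bonds, the level and the medium. It saw no energy, no length and no bond order. The step is `C[C:7](=[C-:4]/[NH+:6]=[CH:2]/O)[CH3:9]>>C[C:7]#[C:4][NH:6][CH:2](O)[CH3:9]`.

B: What do the drawings alone say?

A: The reactant `C[C:7]([CH3:9])=[C-:4]/[NH+:6]=[CH:2]/O` carries a formal negative charge on C4 and a formal positive charge on N6. The methyl carbon C9 is bonded to C7 in the reactant and to C2 in the product `C[C:7]#[C:4][NH:6][CH:2]([CH3:9])O`. C9-C7 breaks and C2-C9 forms. The product is drawn without formal charges. C9, C7, C4, N6 and C2 make a ring of five atoms at the saddle point.

B: And how did the forecaster get from there to a barrier?

A: The forecaster reasoned that a saturated carbon bridging two centres should migrate poorly. It expected both partial bonds to be long and weak. Against that, the forecaster argued that quenching both charges at once should give a strong driving force. It also thought the five-membered ring should be a good geometric match, so that the barrier would be lowered.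

B: And the position of the saddle point?

A: The forecaster thought the driving force would push the transition state toward the reactant side, but it held that the geometry of methyl transfer should keep it close to symmetric. Its guess was central, and it expected the forming bond to be slightly the longer of the two.

B: Geometry, then, ahead of any energy.

A: The saddle point shows 2.20 Å for C2-C9 and 2.10 Å for C9-C7 at the transition state.

B: How are bond orders defined here?

A: In this account, by bond order is meant the Wiberg bond order in the IAO basis, by charge the IAO charge, at B3LYP-D3(BJ)/def2-SVP on the data set's geometries. The calculation gives C2-C9 with a bond order of 0.41 at the transition state and C9-C7 with a bond order of 0.47. On how far each has come: C2-C9 has made 40% of its change in bond order, and C9-C7 has made 53% of its change in bond order.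

B: What about the two bonds in the chain that only shift in order?

A: The calculation gives C4-C7 with a bond order of 2.21 and C2-N6 with a bond order of 1.23.

B: Does the migrating carbon carry charge?

A: The calculation puts -0.52 e on C9 and 0.19 e on C2.

B: Now the energies. Under which convention?

A: For the energies, what follows is electronic energy at B3LYP-D3/TZVP in the gas phase wherever nothing else is named, with each barrier counted from the reactant as the data set optimised it on its own. The energies are the RGD1 data set's own, at B3LYP-D3/TZVP; the set assigned the saddle point to this reaction with a trained classifier and reports no path followed from it at a DFT level; bond orders and charges are ours, at B3LYP-D3(BJ)/def2-SVP on the data set's geometries.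

B: How high is the climb?

A: The calculation gives a barrier of 46.5 kcal/mol in electronic energy at B3LYP-D3/TZVP in the gas phase (above the reactant as the data set optimised it on its own).

B: And the balance between the two sides?

A: The calculation gives a reaction energy of -34.2 kcal/mol in electronic energy at B3LYP-D3/TZVP in the gas phase (between the molecules of the two sides, each as the data set optimised it on its own). For the back reaction it gives a reverse barrier of 80.7 kcal/mol in electronic energy at B3LYP-D3/TZVP in the gas phase (above the product as the data set optimised it on its own).

B: Take the guesses one at a time. The barrier?

A: On the barrier, the blind forecast of 33.0 kcal/mol for the barrier in electronic energy at B3LYP-D3/TZVP in the gas phase (above the reactant as the data set optimised it on its own) came out 13.5 kcal/mol too low.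

B: The position?

A: On that point, the blind forecast that the transition state would be central holds: this is a central transition state.

B: The forming bond?

A: For this length, the blind forecast of 2.20 Å for C2-C9 at the transition state came out exactly right, which counts as a hit.

B: And the breaking bond?

A: For the other length, the forecast of 2.05 Å for C9-C7 came out 0.05 Å too short, which counts as a hit.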